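`CO[C:4](=O)[CH-:1]S(C)(=O)=O.C=C[C:7](=[O:6])[O:5]C`

Two carbons stand out in the drawn structures. C1 bears a formal negative charge and is bonded to a methylsulfonyl group and to C4, the carbonyl carbon of a methyl ester. C7 is the ester carbonyl carbon of the other molecule: it holds the double-bonded O6, the methoxy oxygen O5 and a vinyl group. The step is drawn as `CO[C:4](=O)[CH-:1]S(C)(=O)=O.C=C[C:7](=[O:6])[O:5]C>>C=C[C@:7]([C@H:1](S(C)(=O)=O)[C:4](=O)OC)([O-:6])[O:5]C`.

As drawn, from left to right, this step is a 1,2-addition of a nucleophile to the carbonyl group of an unsaturated carbonyl compound.

One new bond, C1-C7, forms, and the C7-O6 double bond drops to a single bond. O6 carries the negative charge in the product, and C7 bears four single bonds.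

From these structures the forecaster reasoned that the charge on C1 was delocalized onto the sulfonyl oxygens and into the ester carbonyl. It reasoned that the new bond would destroy that delocalization and place the charge on a single oxygen. The forecaster mistakenly judged that the polar aprotic continuum would solvate such an oxygen less well than the diffuse anion; a continuum in fact stabilizes a localized charge more strongly than a diffuse one. The methoxy group and the vinyl group should deactivate the carbonyl at C7, and their conjugation with it would be lost as C7 pyramidalized. The forecaster concluded that nothing would compensate for these losses, and that the alkoxide should lie above the separated molecules. It expected a late transition state on a reversible addition, with the barrier placed above the product.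

How high does the saddle point stand, and where does the product lie? For the energies that follow, unless something else is named, barriers are counted from the separated molecules and given in electronic energy, in a conductor-like polarizable continuum model of dimethyl sulfoxide, at ωB97M-V/def2-TZVP//B3LYP-D3(BJ)/ma-def2-SVP (with p functions on hydrogen); the geometries were optimised in that medium too. For this addition the calculation finds a 15.7 kcal/mol barrier in electronic energy above the separated molecules at ωB97M-V/def2-TZVP//B3LYP-D3(BJ)/ma-def2-SVP (with p functions on hydrogen) in a conductor-like polarizable continuum model of dimethyl sulfoxide. The blind forecast of 17.0 kcal/mol for the barrier in electronic energy above the separated molecules at ωB97M-V/def2-TZVP//B3LYP-D3(BJ)/ma-def2-SVP (with p functions on hydrogen) in a conductor-like polarizable continuum model of dimethyl sulfoxide turned out 1.3 kcal/mol too high, which counts as a hit.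

Zero-point energy is the first term to enter, and with it the step shows a 16.6 kcal/mol barrier in electronic energy with zero-point energy above the separated molecules at ωB97M-V/def2-TZVP//B3LYP-D3(BJ)/ma-def2-SVP (with p functions on hydrogen) in a conductor-like polarizable continuum model of dimethyl sulfoxide. Enthalpy comes next and yields a 16.2 kcal/mol barrier in enthalpy above the separated molecules at ωB97M-V/def2-TZVP//B3LYP-D3(BJ)/ma-def2-SVP (with p functions on hydrogen) in a conductor-like polarizable continuum model of dimethyl sulfoxide.

The activation quantity that transition state theory places in the rate constant is the difference between the saddle point and the starting state, at a stated temperature and standard state. With harmonic vibrations the computed saddle point stands at a 30.3 kcal/mol barrier in free energy (harmonic, 1 atm) above the separated molecules at ωB97M-V/def2-TZVP//B3LYP-D3(BJ)/ma-def2-SVP (with p functions on hydrogen) in a conductor-like polarizable continuum model of dimethyl sulfoxide. As a shift, at B3LYP-D3(BJ)/ma-def2-SVP (with p functions on hydrogen) in a conductor-like polarizable continuum model of dimethyl sulfoxide, free energy (harmonic, 1 atm) in place of electronic energy raises the barrier, counted from the separated molecules, by 14.6 kcal/mol. The treatment of the low modes is the next choice, and it brings a 30.8 kcal/mol barrier in free energy (low modes after Grimme, 1 atm) above the separated molecules at ωB97M-V/def2-TZVP//B3LYP-D3(BJ)/ma-def2-SVP (with p functions on hydrogen) in a conductor-like polarizable continuum model of dimethyl sulfoxide. The last choice is the standard state, where the harmonic treatment yields a 28.4 kcal/mol barrier in free energy (harmonic, 1 M) above the separated molecules at ωB97M-V/def2-TZVP//B3LYP-D3(BJ)/ma-def2-SVP (with p functions on hydrogen) in a conductor-like polarizable continuum model of dimethyl sulfoxide. With the low modes treated as before, this standard state carries a 28.9 kcal/mol barrier in free energy (low modes after Grimme, 1 M) above the separated molecules at ωB97M-V/def2-TZVP//B3LYP-D3(BJ)/ma-def2-SVP (with p functions on hydrogen) in a conductor-like polarizable continuum model of dimethyl sulfoxide.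

The addition ends with a reaction energy that comes to 12.7 kcal/mol in electronic energy between the separate, relaxed molecules of the two sides at ωB97M-V/def2-TZVP//B3LYP-D3(BJ)/ma-def2-SVP (with p functions on hydrogen) in a conductor-like polarizable continuum model of dimethyl sulfoxide. The blind forecast of 8.0 kcal/mol for the reaction energy in electronic energy between the separate, relaxed molecules of the two sides at ωB97M-V/def2-TZVP//B3LYP-D3(BJ)/ma-def2-SVP (with p functions on hydrogen) in a conductor-like polarizable continuum model of dimethyl sulfoxide turned out 4.7 kcal/mol too low. The path has a reaction energy that comes to 14.4 kcal/mol in electronic energy between the minima at the two ends of the path at ωB97M-V/def2-TZVP//B3LYP-D3(BJ)/ma-def2-SVP (with p functions on hydrogen) in a conductor-like polarizable continuum model of dimethyl sulfoxide. The path also shows a reaction energy that comes to 16.0 kcal/mol in electronic energy between the minima at the two ends of the path at B3LYP-D3(BJ)/ma-def2-SVP (with p functions on hydrogen) in a conductor-like polarizable continuum model of dimethyl sulfoxide.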